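What does this step do to its two molecules, atom by atom?

Start with the groups at the reacting atoms in `Cl[C:9]#[N+:4][N-:3]c1ccccc1.C[Se][CH:5]=[CH2:1]>>C[Se][C@@H:5]1[C:9](Cl)=[N:4][N:3](c2ccccc2)[CH2:1]1`. On the left, chlorine sits on C9, a phenyl group sits on N3 and a methylselanyl group sits on C5, while C1 is a methylene end. The step drawn here, read from left to right, is a 1,3-dipolar cycloaddition of a nitrile imine to an alkene.

The nitrile imine, `Cl[C:9]#[N+:4][N-:3]c1ccccc1`, is an open chain of C9, N4 and N3, with a triple bond at C9-N4, a formal plus charge on N4 and a formal minus charge on N3. The alkene, `[CH2:1]=[CH:5][Se]C`, has its double bond at C5-C1, and a methyl group completes the selenium. On the right stands one molecule, `C[Se][C@H:5]1[CH2:1][N:3](c2ccccc2)[N:4]=[C:9]1Cl`, with no formal charges. Two new bonds appear in it: C9-C5 forms, and N3-C1 forms. They close a five-membered ring of C9, N4, N3, C1 and C5. No bond breaks outright: C5-C1 drops to a single bond, and C9-N4 drops to a double bond. C5 carries four different partners, namely hydrogen, selenium, C9 and C1, and the product is drawn with one configuration at that centre.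

Reaction energies are differences between the separate, relaxed molecules of the two sides; the comparison is of electronic energies in the gas phase; only the level of the energy changes: the geometries are those of B3LYP-D3(BJ)/def2-SVP. For this step the calculation gives a reaction energy of -73.2 kcal/mol at M06-2X/def2-TZVP and of -77.0 kcal/mol at ωB97M-V/def2-TZVP; the shift is -3.8 kcal/mol. For this class (323 counted steps), the same change of level shifts the reaction energy by -3.4 kcal/mol in the median, by -4.1 kcal/mol to -2.9 kcal/mol in eight of ten; among those counted, this step lies inside that span. For a further step of this class, the reaction energy at ωB97M-V/def2-TZVP is estimated as the one at M06-2X/def2-TZVP less 3.4 kcal/mol, allowing 0.7 kcal/mol, that span's farthest reach from its median; the margin is on the shift between the two levels alone, not on how accurate either level is. Applied to this step, the rule turns -73.2 kcal/mol into -76.6 kcal/mol (less 3.4 kcal/mol), against -77.0 kcal/mol at ωB97M-V/def2-TZVP; 0.4 kcal/mol apart, inside the margin.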